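On the left of `CC(=O)/[CH:8]=[N+:6](/C)[O-:7].c1cc(C[C:3]#[CH:4])co1>>CC(=O)[C@H:8]1[N:6](C)[O:7][C:3](Cc2ccoc2)=[CH:4]1`, C8 carries an acetyl group and a hydrogen and stands next to N6, which bears a methyl group, a formal positive charge and O7, formally negative. In the second molecule of that drawing, C4 is a terminal alkyne carbon with one hydrogen, and C3 carries a methylene group that links it to a furan ring. As drawn, from left to right, this step is a 1,3-dipolar cycloaddition of a nitrone to an alkyne. C8-C4 and O7-C3 are the two bonds that form, closing a ring of five atoms in the product as drawn. C8-N6 drops to a single bond, and C4-C3 goes from triple to double.

The saddle point of this step and the minima on both sides were optimised at B3LYP-D3(BJ)/def2-SVP. At the saddle point the reacting atoms form a ring of five atoms, and the acetyl group is s-trans, its oxygen on the side of its bond to C8 away from the double bond C8-N6. Two further levels enter as single points on those structures. How high is the barrier at each of the three levels, and how far do the two single-point values lie from that of the geometry's own level?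

Before any energy, a convention: unless the sentence names something else, read every energy as electronic energy at B3LYP-D3(BJ)/def2-SVP in the gas phase and every barrier as measured from the separated molecules. For the level of the geometry, the calculation places the saddle point at a barrier of 6.2 kcal/mol above the separated molecules, in electronic energy at B3LYP-D3(BJ)/def2-SVP in the gas phase. The first single point yields a barrier of 9.0 kcal/mol above the separated molecules, in electronic energy at PBE0-D3(BJ)/def2-TZVP//B3LYP-D3(BJ)/def2-SVP in the gas phase. The second single point, with its own functional, comes to a barrier of 9.9 kcal/mol above the separated molecules, in electronic energy at ωB97M-V/def2-TZVP//B3LYP-D3(BJ)/def2-SVP in the gas phase.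

Now the two sides of the step, each taken as relaxed minima. The optimised structures give a -49.8 kcal/mol reaction energy between the separate, relaxed molecules of the two sides, in electronic energy at B3LYP-D3(BJ)/def2-SVP in the gas phase. The first single point on them yields a -52.2 kcal/mol reaction energy between the separate, relaxed molecules of the two sides, in electronic energy at PBE0-D3(BJ)/def2-TZVP//B3LYP-D3(BJ)/def2-SVP in the gas phase. The second brings a -52.8 kcal/mol reaction energy between the separate, relaxed molecules of the two sides, in electronic energy at ωB97M-V/def2-TZVP//B3LYP-D3(BJ)/def2-SVP in the gas phase.

That leaves the question of the distance between the barriers, taken one level at a time and in the same sequence. With B3LYP-D3(BJ)/def2-SVP as the reference, PBE0-D3(BJ)/def2-TZVP//B3LYP-D3(BJ)/def2-SVP gives a barrier, counted from the separated molecules, that is 2.8 kcal/mol higher, in electronic energy in the gas phase. For the remaining level, with B3LYP-D3(BJ)/def2-SVP as the reference, ωB97M-V/def2-TZVP//B3LYP-D3(BJ)/def2-SVP gives a barrier, counted from the separated molecules, that is 3.7 kcal/mol higher, in electronic energy in the gas phase.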